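What sits on the reacting atoms? The azide `C=C[N:7]=[N+:8]=[N-:2]` carries a vinyl group on N7, N8 stands in the middle of the chain, and N2 at the other end bears no substituent. The alkyne `C[C:5]#[C:1]C1CCC1` carries a methyl group on C5 and a cyclobutyl ring on C1.

Which bonds can form? Each end of the azide can meet either carbon of the alkyne, and this gives two paths with two new bonds each. Path 2 is drawn as `C=C[N:7]=[N+:8]=[N-:2].C[C:5]#[C:1]C1CCC1>>C=C[n:7]1[n:8][n:2][c:5](C)[c:1]1C1CCC1`. Here N7-C1 forms and N2-C5 forms, and the product `C=Cn1nnc(C)c1C1CCC1` has the cyclobutyl ring on the carbon joined to the vinyl-bearing nitrogen. Path 1 is drawn as `C=C[N:7]=[N+:8]=[N-:2].C[C:5]#[C:1]C1CCC1>>C=C[n:7]1[n:8][n:2][c:1](C2CCC2)[c:5]1C`. Here N7-C5 forms and N2-C1 forms, and the product `C=Cn1nnc(C2CCC2)c1C` has the methyl group in that place. Each product holds a five-membered ring of three nitrogens and two carbons.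

What would one expect from these structures? The forecaster reasoned that the methyl and cyclobutyl groups would act almost alike on the triple bond. It reasoned that the alkyne would then offer nothing electronic to steer the pairing of nitrogen and carbon. The forecaster thought that the outcome would rest on how the groups meet in the transition state. The forecaster pictured the vinyl group and the cyclobutyl ring pushed toward each other on path 2. The forecaster expected that path 1 would have the lower barrier.

The level is ωB97M-V/def2-TZVP//B3LYP-D3(BJ)/def2-SVP in the gas phase, the energies are given in electronic energy and a barrier is counted from the separated molecules, unless something else is named. Concerning the two barriers, the blind forecast that path 1 would have the lower barrier does not hold: the barrier in electronic energy above the separated molecules at ωB97M-V/def2-TZVP//B3LYP-D3(BJ)/def2-SVP in the gas phase on path 2, 20.6 kcal/mol, and that on path 1, 21.0 kcal/mol, are about the same.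

How wide is the gap between them? In the calculation, the barrier in electronic energy above the separated molecules at ωB97M-V/def2-TZVP//B3LYP-D3(BJ)/def2-SVP in the gas phase of path 1 and that of path 2 lie 0.4 kcal/mol apart, which counts as about the same. Path 2 and path 1 lie too close to name a winner.

The next question concerns the structures at the saddle points. The charges are IAO charges and the bond orders are of Wiberg's kind, in the IAO basis, at B3LYP-D3(BJ)/def2-SVP. Where on the way from reactants to product do these structures lie? The transition state is early in both paths.

How do the two new bonds of each path compare with each other? Path 2 pairs N2 with C5 and N7 with C1, and the optimised structure answers that N2-C5 and N7-C1 are about equally far along at the transition state of path 2. Path 1 has the opposite pairing, and there N2-C1 and N7-C5 are about equally far along at the transition state of path 1. Set side by side, the two paths are about the same in the mean share of their change in bond order that the two forming bonds have made, the charge on N7, the charge on N2 and the synchronicity, all at the transition state.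

What do the alkyne carbons carry at these saddle points? Path 2 brings C1 to N7 and C5 to N2. Its transition state shows a charge of -0.01 e on C1 at the transition state of path 2 and a charge of -0.05 e on C5. Path 1 brings C5 to N7 and C1 to N2. Its transition state shows a charge of -0.01 e on C5 at the transition state of path 1 and a charge of -0.06 e on C1.

What of the two ring products themselves? With both of them in view, the calculation has it that the reaction energy in electronic energy between the separate, relaxed molecules of the two sides at ωB97M-V/def2-TZVP//B3LYP-D3(BJ)/def2-SVP in the gas phase on path 2, -70.0 kcal/mol, is higher than that on path 1, -71.4 kcal/mol.

One question remains: what do the two paths show at the level of the geometries? The barrier in electronic energy above the separated molecules at B3LYP-D3(BJ)/def2-SVP in the gas phase on path 2, 14.2 kcal/mol, and that on path 1, 14.7 kcal/mol, are about the same.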